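The 2-furyl member is drawn as `CC(C)(C)[C:1]1=[C:7](c2ccco2)[C:6](=[O:8])[C:5](=[O:9])[O:4]1>>CC(C)(C)[C:1]([C:7](c1ccco1)=[C:6]=[O:8])=[O:4].[C-:5]#[O+:9]`, and the trifluoroacetyl member as `CC(C)(C)[C:1]1=[C:7](C(=O)C(F)(F)F)[C:6](=[O:8])[C:5](=[O:9])[O:4]1>>CC(C)(C)[C:1]([C:7](C(=O)C(F)(F)F)=[C:6]=[O:8])=[O:4].[C-:5]#[O+:9]`. Each of the two reactions drawn here, read from left to right, is a loss of carbon monoxide from a furan-2,3-dione to an alpha-oxoketene.

The ring and the tert-butyl group are common to the 2-furyl member and the trifluoroacetyl member: each reactant is a five-membered ring of four carbon atoms and one oxygen atom. Going round it, C1 carries the tert-butyl group and is double-bonded to C7. C7 is joined to C6, which bears the carbonyl oxygen O8. C6 is joined to C5, which bears the carbonyl oxygen O9, and C5 closes the ring through O4 back to C1. In both reactions the ring bonds O4-C5 and C5-C6 break, and no new bond forms between separate atoms. C5 leaves with O9 as carbon monoxide, and C5-O9 rises to a triple bond. In the open chain that remains, O4-C1 rises to a double bond, C6-C7 rises to a double bond, and C7-C1 drops to a single bond. The one group that is changed stands on C7: the 2-furyl member carries a furan ring there, and the trifluoroacetyl member a carbonyl group bearing a trifluoromethyl group. Each is attached through a carbon atom. C7 keeps its three neighbours in the drawing, and C6, the atom beside it, loses its bond to C5. The group therefore sits on a ring atom next to one that loses a bond. Each organic product holds the chain O8, C6, C7, with the changed group on C7, and a ketone at C1 bearing the tert-butyl group.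

Either member's barrier starts from the reactant at its lowest located minimum; the numbers compared are electronic energies at B3LYP-D3(BJ)/def2-SVP; no structure is optimised anew in the solvent model: the geometries are the gas-phase ones; gaps of 1.0 kcal/mol or less are left uncalled. In the gas phase one finds a barrier of 34.8 kcal/mol for the 2-furyl member and of 31.3 kcal/mol for the trifluoroacetyl member: the two lie 3.5 kcal/mol apart, and the trifluoroacetyl member has the lower barrier. The 2-furyl member's barrier stands at 37.0 kcal/mol and the trifluoroacetyl member's at 34.7 kcal/mol in a conductor-like polarizable continuum model of acetonitrile; the trifluoroacetyl member's is the lower by 2.3 kcal/mol. Set against the gas phase, the conductor-like model of acetonitrile moves the 2-furyl member's barrier by +2.2 kcal/mol and the trifluoroacetyl member's by +3.4 kcal/mol; the trifluoroacetyl member's barrier less the 2-furyl member's makes a gap of -3.5 kcal/mol before the change and of -2.3 kcal/mol after, a move of 1.2 kcal/mol. Across 345 counted pairs of 238 reactions in this class, a barrier's move has a median size of 3.0 kcal/mol, a gap's move one of 0.4 kcal/mol, and eight of ten gaps move by no more than 0.9 kcal/mol; counted over the 196 pairs whose gap is called in the gas phase: the same order in the conductor-like model of acetonitrile in 183, the other order in none, too close to call in 13; the count holds this pair too. Should a further pair of this class come up, what the gap is in the gas phase serves as the estimate in the conductor-like model of acetonitrile, and 0.9 kcal/mol is what eight of ten keep within; a single barrier is another matter: its median move, 3.0 kcal/mol, is at least twice the gap's, 0.4 kcal/mol; how true the continuum model is lies outside these numbers. This pair's gap moves by 1.2 kcal/mol, beyond the 0.9 kcal/mol that eight of ten keep; the trifluoroacetyl member has the lower barrier in the gas phase and in the conductor-like model of acetonitrile alike: the order holds.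

How often such an estimate holds was counted on some computed cases of the class; for further cases it may hold less often.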